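Start with what sits on the reacting atoms, since that is all a chemist has before any calculation. In the azide `C=CC[N:6]=[N+:9]=[N-:4]` the allyl group sits on N6, the middle nitrogen N9 carries the formal plus charge, and the end nitrogen N4 carries the formal minus charge and has no substituent. In the alkyne `Fc1cc(F)cc(C[C:2]#[CH:3])c1` the triple bond joins two different carbons. C2 carries a methylene link to a benzene ring, and C3 carries a single hydrogen. The two fluorines stand meta to that methylene link on the ring, which puts them several bonds away from C2.

Nothing leaves in this reaction. Every atom of both molecules ends up in the product, and the allyl double bond and the benzene ring come through as drawn. What a chemist wants from the drawing is which end of the azide meets which end of the alkyne, and there are two ways to line them up. On the substituted carbon at substituted nitrogen path, N6-C2 and N4-C3 form, giving `C=CC[n:6]1[n:9][n:4][cH:3][c:2]1Cc1cc(F)cc(F)c1`, with the allyl and difluorobenzyl groups on neighbouring ring atoms. On the substituted carbon at terminal nitrogen path, N6-C3 and N4-C2 form, giving `C=CC[n:6]1[cH:3][c:2](Cc2cc(F)cc(F)c2)[n:4][n:9]1`, with C3 and its hydrogen standing between the two groups. Two bonds form on each path, and the products are isomeric triazoles with a ring of five atoms.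

The forecaster reasoned that a plain alkyl-type alkyne would show little electronic bias. It thought that the two ring fluorines would polarise the triple bond only weakly. The forecaster mistook N4 for the nucleophilic end of the azide, which is in fact the substituted nitrogen N6, and reasoned that C3 would be slightly richer in electrons than C2. It judged that this would give a slight lean toward N4 bonding C2. The forecaster pictured the difluorobenzyl and allyl groups forced side by side when N6 meets C2, and it reasoned that the penalty would not be large. The forecaster expected that both leanings would point the same way. It expected that the substituted carbon at terminal nitrogen path would have the lower barrier, and it guessed a size for the gap as well.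

What follows is electronic energy at ωB97M-V/def2-TZVP on geometries from B3LYP-D3(BJ)/def2-SVP in the gas phase, with each barrier counted from the separated molecules, wherever nothing else is named. The blind forecast that the substituted carbon at terminal nitrogen path would have the lower barrier does not hold: the barrier in electronic energy above the separated molecules at ωB97M-V/def2-TZVP//B3LYP-D3(BJ)/def2-SVP in the gas phase on the substituted carbon at substituted nitrogen path, 17.5 kcal/mol, is lower than that on the substituted carbon at terminal nitrogen path, 19.0 kcal/mol. On the size of the gap, the blind forecast of 1.5 kcal/mol for the gap by which the substituted carbon at terminal nitrogen path would lie below the other, both barriers taken in electronic energy above the separated molecules at ωB97M-V/def2-TZVP//B3LYP-D3(BJ)/def2-SVP in the gas phase, came out 3.0 kcal/mol too large.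

Put as a single comparison, the barrier in electronic energy above the separated molecules at ωB97M-V/def2-TZVP//B3LYP-D3(BJ)/def2-SVP in the gas phase of the substituted carbon at substituted nitrogen path lies 1.5 kcal/mol below that of the substituted carbon at terminal nitrogen path. The substituted carbon at substituted nitrogen path is favoured over the substituted carbon at terminal nitrogen path, of the paths computed.

What do the reacting atoms look like at the top of each path? Take the saddle point where N6 meets C2, which shows lengths of 2.23 Å for N6-C2 and 2.11 Å for N4-C3 at the transition state of the substituted carbon at substituted nitrogen path. N4-C3 at the transition state of the substituted carbon at substituted nitrogen path, 2.11 Å, is shorter than N6-C2, 2.23 Å. Now take the other saddle point, where N6 meets C3, which shows lengths of 2.17 Å for N6-C3 and 2.19 Å for N4-C2 at the transition state of the substituted carbon at terminal nitrogen path. N6-C3 at the transition state of the substituted carbon at terminal nitrogen path, 2.17 Å, and N4-C2, 2.19 Å, are about the same.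

Bond orders add a second view of the same two structures, and the bond orders are of Wiberg's kind, in the IAO basis, at B3LYP-D3(BJ)/def2-SVP. N6-C2 has made 20% of its change in bond order at the transition state of the substituted carbon at substituted nitrogen path, and N4-C3 has made 25% of its change in bond order. N6-C3 has made 23% of its change in bond order at the transition state of the substituted carbon at terminal nitrogen path, and N4-C2 has made 22% of its change in bond order. N6-C3 and N4-C2 are about equally far along at the transition state of the substituted carbon at terminal nitrogen path. Looking along the whole reaction, the transition state is early in both paths.

Where do the two paths end? For the two triazoles, the reaction energy in electronic energy between the separate, relaxed molecules of the two sides at ωB97M-V/def2-TZVP//B3LYP-D3(BJ)/def2-SVP in the gas phase on the substituted carbon at terminal nitrogen path, -76.0 kcal/mol, and that on the substituted carbon at substituted nitrogen path, -76.6 kcal/mol, are about the same. For a second reading of the two barriers, the barrier in electronic energy above the separated molecules at B3LYP-D3(BJ)/def2-SVP in the gas phase on the substituted carbon at substituted nitrogen path, 10.4 kcal/mol, is lower than that on the substituted carbon at terminal nitrogen path, 13.0 kcal/mol.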